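At the top of the path, is the ring already closed? The step to follow is `CC(C)/[N:9]=[C:8](\C)[N-:2][N+:1]#[C:3]c1cccc(F)c1>>CC(C)[n:9]1[c:8](C)[n:2][n:1][c:3]1-c1cccc(F)c1`. The step drawn here, read from left to right, is a ring closure of an N-imidoyl nitrile imine to a 4H-1,2,4-triazole.

Read the left side atom by atom. C3 carries the fluorophenyl ring and is joined by a triple bond to N1. N1, with a formal plus charge, is bonded to N2, with a formal minus charge. N2 is bonded to C8, which carries a methyl group and a double bond to N9, and N9 carries the isopropyl group. The right side is a five-membered ring of three nitrogen atoms and two carbon atoms. One new bond is drawn, C3-N9, and none breaks. The drawing also asks for a shift along the chain: N2-C8 rises to a double bond, C8-N9 drops to a single bond, and C3-N1, a triple bond on the left, is a ring bond on the right.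

In what comes next, the bond orders are of Wiberg's kind, in the IAO basis and the charges are IAO charges. How close have the two ends of the chain come at the transition state? The optimised structure has a C3-N9 distance of 2.49 Å at the transition state, set against a C3-N9 distance of 1.39 Å at the product end of the path. How much of the new bond exists there? The calculation assigns a bond order of 0.18 for C3-N9 at the transition state, and C3-N9 has covered 11% of the way to its product bond order. And the shift along the chain? The three chain bonds show a bond order of 1.13 for N2-C8, a bond order of 1.73 for C8-N9 and a bond order of 2.19 for C3-N1.

Do the two atoms being joined change in charge on the way up? The carbon end shows a charge of 0.08 e on C3 at the reactant end of the path and a charge of 0.14 e on C3 at the transition state. The nitrogen end shows a charge of -0.38 e on N9 at the reactant end of the path and a charge of -0.35 e on N9 at the transition state.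

Where between the two ends of the path does this saddle point lie? The transition state is early. How high is it, and where does the step end? Unless something else is named, barriers are counted from the minimum at the reactant end of the path and given in electronic energy, in the gas phase, at B3LYP-D3(BJ)/def2-SVP. The step has a barrier of 4.1 kcal/mol above the minimum at the reactant end of the path, in electronic energy at B3LYP-D3(BJ)/def2-SVP in the gas phase. It ends with a -52.0 kcal/mol reaction energy between the minima at the two ends of the path, in electronic energy at B3LYP-D3(BJ)/def2-SVP in the gas phase. B3LYP-D3(BJ)/def2-SVP puts this step's reaction energy too high: on the same geometries ωB97M-V/def2-TZVP gives -60.3 kcal/mol.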